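`C[N+:8](C)([CH2:5][CH:4]=[CH2:9])[CH-:6][c:7]1c(F)c(F)c(F)c(F)c1F`

Start with what the two reactions share. Each has a nitrogen, N8, drawn with a positive charge and carrying two methyl groups and a three-carbon chain, C5 to C4 to C9, with its double bond between C4 and C9. Bonded to N8 is C6, drawn with the negative charge, and C6 carries a fluorinated phenyl ring through C7. Read the pentafluorophenyl reaction as drawn, `C[N+:8](C)([CH2:5][CH:4]=[CH2:9])[CH-:6][c:7]1c(F)c(F)c(F)c(F)c1F>>C[N:8](C)[C@@H:6]([CH2:9][CH:4]=[CH2:5])[c:7]1c(F)c(F)c(F)c(F)c1F`, and then the 3,5-difluorophenyl one, `C[N+:8](C)([CH2:5][CH:4]=[CH2:9])[CH-:6][c:7]1cc(F)cc(F)c1>>C[N:8](C)[C@H:6]([CH2:9][CH:4]=[CH2:5])[c:7]1cc(F)cc(F)c1`.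

What happens to the atoms? In each, C9-C6 forms and C5-N8 breaks, C9-C4 drops to a single bond and C4-C5 rises to a double bond. The three-carbon chain has left N8 for C6, now joined through C9, and its double bond stands between C4 and C5.

And what differs? Just the ring on C6. The pentafluorophenyl member has fluorine on all five open ring positions; the 3,5-difluorophenyl member has fluorine on two of them and hydrogen on the other three. Where does that sit relative to the reacting atoms? The ring is attached directly to C6, an atom that gains a bond, and the fluorines stand on the ring beyond C7.

You have three open questions. What happens to the barrier? Is C9-C6, the bond at the carbon that carries the ring, affected? What becomes of C5-N8, and of the energy of the step as a whole?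

Barriers are counted from the reactant at its lowest located minimum; unless something else is named they are given in electronic energy, in the gas phase, at ωB97M-V/def2-TZVP//B3LYP-D3(BJ)/def2-SVP. For the barrier, going from the 3,5-difluorophenyl member to the pentafluorophenyl member raises the barrier in electronic energy above the reactant at its lowest located minimum at ωB97M-V/def2-TZVP//B3LYP-D3(BJ)/def2-SVP in the gas phase by 2.3 kcal/mol, from 6.1 kcal/mol to 8.4 kcal/mol.

Now you look at each transition state. By bond order is meant the Wiberg bond order in the IAO basis, by charge the IAO charge, at B3LYP-D3(BJ)/def2-SVP. How far along is each one? The transition state is early in both members.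

The group stands on C6. The bond to ask about next is C9-C6, and beside it C5-N8. Which of them has come how far in each member? At the transition state of the 3,5-difluorophenyl member, C9-C6 is less advanced than C5-N8, and at the transition state of the pentafluorophenyl member, C5-N8 is further along than C9-C6.

And the lengths of those two bonds, or the charges on the atoms they join? The two members are about the same in the C9-C6 distance, the C5-N8 distance, the charge on C9, the charge on C5, the charge on N8 and the charge on C6, all at the transition state.

Where does the step end, then? The reaction energy in electronic energy between the reactant and the product, each at its lowest located minimum at ωB97M-V/def2-TZVP//B3LYP-D3(BJ)/def2-SVP in the gas phase for the 3,5-difluorophenyl member, -53.6 kcal/mol, is lower than that for the pentafluorophenyl member, -52.5 kcal/mol.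

How far does the effect on the barrier hang on the level? The barrier in electronic energy above the reactant at its lowest located minimum at B3LYP-D3(BJ)/def2-SVP in the gas phase for the 3,5-difluorophenyl member, 1.3 kcal/mol, and that for the pentafluorophenyl member, 2.3 kcal/mol, are about the same.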